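Notes to self, groups first, on `CC(C)C[C:1]1=[CH:6][CH2:5][CH:2]=[C:10](C)[CH2:3]1>>CC(C)C[c:1]1[cH:6][cH:5][cH:2][c:10](C)[cH:3]1.[H][H]`: C3 has C1, carrying the isobutyl group, on one side and C10, carrying the methyl group, on the other, while C5 has C6 and C2, with one hydrogen each. The step drawn here, read from left to right, is a loss of dihydrogen from a cyclohexa-1,4-diene to an arene. Left side: the diene `C[C:10]1=[CH:2][CH2:5][CH:6]=[C:1](CC(C)C)[CH2:3]1`, one six-membered ring with two double bonds, C1-C6 and C2-C10. The isobutyl group hangs on C1 through its methylene carbon. C3 and C5 are the two ring methylene carbons, each with two hydrogens; H3 is one of the pair on C3 and H5 one of the pair on C5. C1 and C6 link them on one side of the ring, C10 and C2 on the other. Right side: two molecules, the arene `C[c:10]1[cH:2][cH:5][cH:6][c:1](CC(C)C)[cH:3]1`, with the isobutyl and methyl groups on C1 and C10 and C3 between them, and dihydrogen `[H][H]`. New on the product side is H5-H3, a bond between hydrogens that started on different ring carbons. Gone are H5-C5 and C3-H3, which leaves one hydrogen each on C3 and C5. C5-C2, C5-C6, C10-C3 and C3-C1, single bonds in the diene, gain double-bond character in the arene. The arene ring is drawn with its six ring bonds alike, C1-C6 and C2-C10 among them. A reaction energy is the difference between the separate, relaxed molecules of the two sides; the energies are electronic, in the gas phase; both levels are run on one set of geometries, from B3LYP-D3(BJ)/def2-SVP. The reaction energy of this step is 0.0 kcal/mol at B3LYP-D3(BJ)/def2-SVP, -1.9 kcal/mol at B3LYP-D3(BJ)/def2-TZVP; that is a shift of -1.9 kcal/mol. For this class (117 counted steps), the shift has a median of -1.9 kcal/mol, eight of ten from -2.1 kcal/mol to -1.6 kcal/mol; this step is among those counted and lies inside that span. As to a further step of the class, the estimate of the reaction energy at B3LYP-D3(BJ)/def2-TZVP is the value at B3LYP-D3(BJ)/def2-SVP less 1.9 kcal/mol; 0.3 kcal/mol is the margin, that span's farthest reach from its median; it is the shift's spread that the margin measures: how near either level comes to the true value is another matter. On this step 0.0 kcal/mol less 1.9 kcal/mol gives -1.9 kcal/mol, which is the value computed at B3LYP-D3(BJ)/def2-TZVP to the tenth. With the geometries unchanged, a better level, ωB97M-V/def2-TZVP, gives this step a reaction energy of +2.6 kcal/mol. In electronic energy the step is therefore uphill, not downhill.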